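The formyl member: `[CH:3]#[N+:7][S-:9].C[C:1](C)=[CH:4]C=O>>C[C:1]1(C)[CH:3]=[N:7][S:9][C@@H:4]1C=O`. The acetoxy member: `[CH:3]#[N+:7][S-:9].CC(=O)O[CH:4]=[C:1](C)C>>CC(=O)O[C@H:4]1[S:9][N:7]=[CH:3][C:1]1(C)C`. As drawn, from left to right, either reaction is a 1,3-dipolar cycloaddition of a nitrile sulfide to an alkene.

The one change between the two reactions stands on C4 of the alkene: the formyl member has a formyl group there, attached through its carbon, and the acetoxy member has an acetoxy group, attached through its oxygen. The nitrile sulfide is the same small molecule in both, a chain of three atoms: C3 bears a hydrogen and a triple bond to N7, N7 bears a positive formal charge, and S9 at the far end bears a negative one. In each alkene, C1 bears two methyl groups, C4 bears one hydrogen beside the varied group, and C1-C4 is the double bond. Two bonds form in both reactions: C3-C1 and S9-C4. C1-C4 drops to a single bond, and C3-N7 goes from triple to double. No bond breaks outright. The varied group therefore sits directly on C4, an atom that gains a bond. Each product is a neutral five-membered ring of three carbons, one nitrogen and one sulfur. In that ring, C3 stays double-bonded to N7, and C4 lies between S9 and C1, still holding its hydrogen and the varied group.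

No lower barrier is named where the two lie within 1.0 kcal/mol; electronic energy and the gas phase hold for every barrier here; the zero of both barriers is the separated molecules; both levels are asked on one set of geometries, optimised at B3LYP-D3(BJ)/def2-SVP. For the formyl member the barrier at B3LYP/def2-SVP is 12.4 kcal/mol, for the acetoxy member it is 14.5 kcal/mol; the gap is 2.1 kcal/mol, and the lower barrier is the formyl member's. At B3LYP-D3(BJ)/def2-SVP, the formyl member has a barrier of 4.2 kcal/mol and the acetoxy member one of 6.0 kcal/mol; the gap is 1.8 kcal/mol, and the lower barrier is the formyl member's. Between B3LYP/def2-SVP and B3LYP-D3(BJ)/def2-SVP the two barriers move by -8.2 kcal/mol (the formyl member) and -8.5 kcal/mol (the acetoxy member); the gap, the acetoxy member's barrier less the formyl member's, goes from +2.1 kcal/mol to +1.8 kcal/mol: a move of 0.3 kcal/mol. For the 522 pairs counted in this class, which 364 reactions make up, by size, the median move is 9.3 kcal/mol for a barrier and 0.6 kcal/mol for a gap, and eight gaps of ten move by 1.8 kcal/mol or less; where the gap is called at B3LYP/def2-SVP, in 317 pairs, the order holds at B3LYP-D3(BJ)/def2-SVP in 227, turns in 8 and is too close to call in 82; the count holds this pair too. Should a further pair of this class come up, the gap at B3LYP-D3(BJ)/def2-SVP is usually found within 1.8 kcal/mol of the gap at B3LYP/def2-SVP; against a gap's 0.6 kcal/mol, a barrier's own median move is 9.3 kcal/mol: twice as much or more; these numbers leave aside how near either level comes to the truth. This pair's own move of the gap, 0.3 kcal/mol, lies within the 1.8 kcal/mol of eight in ten; the pair's order holds: the formyl member has the lower barrier at B3LYP/def2-SVP and at B3LYP-D3(BJ)/def2-SVP.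

How often such an estimate holds was counted on some computed cases of the class; for further cases it may hold less often.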